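`FC(F)(F)[C:3]#[N+:6][O-:5].CC/[CH:1]=[CH:7]\C`

Which bonds change when this nitrile oxide adds to this alkene, and how high is the barrier of the step? A trifluoromethyl group sits on C3 of the nitrile oxide `FC(F)(F)[C:3]#[N+:6][O-:5]`; an ethyl group sits on C1 and a methyl group on C7 of the alkene `CC/[CH:1]=[CH:7]\C`. The whole step as drawn is `FC(F)(F)[C:3]#[N+:6][O-:5].CC/[CH:1]=[CH:7]\C>>CC[C@@H:1]1[C:3](C(F)(F)F)=[N:6][O:5][C@@H:7]1C`. The step drawn here, read from left to right, is a 1,3-dipolar cycloaddition of a nitrile oxide to an alkene.

In the nitrile oxide, C3, N6 and O5 make up a chain of three atoms. C3 is joined to N6 by a triple bond and carries no hydrogen. N6 bears a formal positive charge, and O5, joined to N6 by a single bond, bears a formal negative charge. The alkene has one double bond, C1-C7, and each of these two carbons bears one hydrogen beside its alkyl group. That double bond is drawn cis, with the ethyl and methyl groups on the same side.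

Two bonds form: C3-C1, which joins the carbon end of the chain to the ethyl-bearing carbon, and O5-C7, which joins the oxygen end to the methyl-bearing carbon. C1-C7 drops to a single bond. C3-N6, a triple bond in the nitrile oxide, is drawn as a double bond in the product. O5-N6 is drawn as a single bond on both sides. The product `CC[C@@H:1]1[C:3](C(F)(F)F)=[N:6][O:5][C@@H:7]1C` holds one new ring of five atoms, C1, C3, N6, O5 and C7, with no formal charge left on N6 or O5. C1 and C7 are now stereocentres.

On geometries from B3LYP-D3(BJ)/def2-SVP throughout: electronic energies in the gas phase, with barriers from the separated molecules. 12.9 kcal/mol at M06-2X/def2-TZVP, 10.8 kcal/mol at ωB97M-V/def2-TZVP: this step's barrier moves by -2.1 kcal/mol between the two. Among the 1,453 steps of its class computed alike the median move is -3.1 kcal/mol; between -3.7 kcal/mol and -2.2 kcal/mol lie eight of ten: this step lies over the upper end of that span. The barrier at M06-2X/def2-TZVP with the class's median added came within 0.9 kcal/mol of the barrier at ωB97M-V/def2-TZVP in eight of ten or more of these steps: allow for as much on a next step of the class. For this step the sum did not come within the allowance: 9.8 kcal/mol, 1.0 kcal/mol from its barrier at ωB97M-V/def2-TZVP.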